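What could the forecaster see, and what was hidden from it? It saw the drawn reactant `CS[C:4]([O:2][CH2:3][CH2:5]C)=[S:7]`, the two products `C[CH:5]=[CH2:3]` and `CS[C:4](=[O:2])[SH:7]`, and the list of bonds that change. It saw no energy, no distance and no bond order. The structures alone say this: H5 sits on C5, C5 is joined to C3, C3 to O2, O2 to C4, and C4 carries S7 by a double bond. If H5 is to end on S7, these six atoms must close a ring. H5-S7 forms, H5-C5 breaks and C3-O2 breaks. C5-C3 rises to a double bond, O2-C4 rises to a double bond, and C4-S7 drops to a single bond.

What did the forecaster make of that? The forecaster pictured a single cyclic elimination in which S7 would take H5 from C5 while O2 would leave C3. It reasoned that a ring of this kind within one molecule should cost much enthalpy, and that the entropy penalty would be small. From that it guessed its barrier in free energy. The forecaster expected the hydrogen to lie roughly midway between carbon and the large sulfur atom. It therefore guessed a stretched H5-C5 bond, and it expected an H5-S7 contact still longer than a finished bond. The forecaster argued that two fragments form and that entropy should favour the products, so it expected a central transition state.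

What has to be known next? The geometry of the saddle point comes before any energy. The calculation starts from an H5-C5 distance of 1.10 Å at the reactant end of the path and a C3-O2 distance of 1.44 Å. At the saddle point it gives lengths of 1.82 Å for H5-S7 and 1.24 Å for H5-C5 and 2.06 Å for C3-O2 at the transition state. For a finished bond between hydrogen and sulfur the calculation gives an H5-S7 distance of 1.36 Å at the product end of the path. How flat is the ring along the carbon side? The calculation finds an angle H5-C5-C3-O2 of 18° at the transition state.

Distances say where the atoms are; how much bonding is left is a separate question. A convention is needed for it: the charges are IAO charges and the bond orders are of Wiberg's kind, in the IAO basis, at B3LYP-D3(BJ)/def2-SVP. On that footing, the bond order of H5-C5 at the transition state, 0.58, is larger than that of C3-O2, 0.33. The new bond to sulfur has, by the calculation, a bond order of 0.31 for H5-S7 at the transition state. How far has each bond gone on its own scale? C3-O2 stands at 64% of its change in bond order, while H5-C5 stands at 39% of its change in bond order. H5-S7 stands at 33% of its change in bond order. Over the set, the three forming and breaking bonds have made 45% of their change in bond order on average. The calculation also assigns a synchronicity of 0.79 at the transition state, and along the path the bonds change in one stage.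

Does charge build up where C3-O2 breaks? The calculation puts -0.30 e on O2 at the reactant end of the path and -0.04 e on C3. At the saddle point it puts -0.41 e on O2 at the transition state and -0.06 e on C3.

Only now does the height of the climb come into question, and it too needs its convention: energies are given in free energy (low modes after Grimme, 1 atm) at ωB97M-V/def2-TZVP//B3LYP-D3(BJ)/def2-SVP in the gas phase, unless something else is named, and a barrier is counted from the reactant at its lowest located minimum. The calculation gives a 40.1 kcal/mol barrier in free energy (low modes after Grimme, 1 atm) above the reactant at its lowest located minimum at ωB97M-V/def2-TZVP//B3LYP-D3(BJ)/def2-SVP in the gas phase. For the whole change it gives a reaction energy of -6.6 kcal/mol in free energy (low modes after Grimme, 1 atm) between the separate, relaxed molecules of the two sides at ωB97M-V/def2-TZVP//B3LYP-D3(BJ)/def2-SVP in the gas phase.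

That leaves the guesses, one at a time. On the barrier, the blind forecast of 37.0 kcal/mol for the barrier in free energy (low modes after Grimme, 1 atm) above the reactant at its lowest located minimum at ωB97M-V/def2-TZVP//B3LYP-D3(BJ)/def2-SVP in the gas phase came out 3.1 kcal/mol too low. On the new bond to sulfur, the blind forecast of 1.70 Å for H5-S7 at the transition state came out 0.12 Å too short, which counts as a hit. On the bond that gives up the hydrogen, the forecast of 1.38 Å for H5-C5 came out 0.14 Å too long, which counts as a hit. On the place of the saddle point along the way, the blind forecast that the transition state would be central holds: the saddle point is central.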